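`N[C:3](O)([CH:9]=O)[CH:6]=[C:7]=[CH2:1]`

On C3 sit an amino group, a hydroxyl group and a formyl group, and next to it stands the allene C6, C7, C1: `N[C:3](O)([CH:9]=O)[CH:6]=[C:7]=[CH2:1]>>N/[C:3](O)=[CH:6]\[C:7]([CH:9]=O)=[CH2:1]`. The bonds that change in this step: a carbon-carbon bond forms, a carbon-carbon bond breaks, a carbon-carbon single bond becomes a double bond and a carbon-carbon double bond becomes a single bond; the members of its class, steps that start from one molecule, drawn from two public data sets and recomputed here, share this pattern. In the steps of one class the same bonds change and the same ones share an atom; the members have at most 10 non-hydrogen atoms. The formyl carbon C9 carries one hydrogen and a double bond to oxygen, and C3-C9 is its one bond to another carbon. C6 bears one hydrogen and is joined to C3 by a single bond. C7, the middle carbon of the allene, bears no hydrogen and has double bonds to both C6 and C1, and C1 is a methylene end. In this step C3-C9 breaks and C7-C9 forms, a new carbon-carbon bond between the formyl carbon and the allene's middle carbon. C3-C6 rises to a double bond, and C7-C6 drops to a single bond. At the saddle point C3, C6, C7 and C9 form a four-membered ring, and C1 lies outside it. The product has its formyl group on C7, and C3 now bears just the amino group, the hydroxyl group and its double bond to C6. Measured from the minimum at the reactant end of the path, the two barriers share one level, B3LYP-D3(BJ)/def2-SVP in the gas phase, which also gave geometries and harmonic frequencies; in this class one molecule passes through the saddle point. No vibration is ever at rest; what all of them keep at absolute zero is the zero-point energy, and its change enters the barrier. This step's barrier goes from 53.2 kcal/mol in electronic energy to 52.2 kcal/mol with zero-point energy: by -1.0 kcal/mol. Counted over 812 of the class's steps, the correction has a median of -2.6 kcal/mol; the middle four fifths reach from -3.5 kcal/mol to -1.4 kcal/mol; the step told here lies over that range. To estimate a further step of this class, take 2.6 kcal/mol off its electronic barrier and expect to be within 1.2 kcal/mol, as for at least four in five counted steps. 53.2 kcal/mol less 2.6 kcal/mol leaves 50.6 kcal/mol; computed: 52.2 kcal/mol; the gap, 1.6 kcal/mol, lies outside the margin.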